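`N/[C:8](=[N:9]\O)[CH2:5][CH:4]=O`

As drawn, the two reactants carry the same skeleton. A carbonyl carbon, C4, is bonded to the methylene carbon C5, which is bonded to C8, and C8 bears an amino group and a double bond to the hydroxyl-bearing nitrogen N9. In the hydrogen member, `N/[C:8]([CH2:5][CH:4]=O)=[N:9]\O`, C4 carries a hydrogen; in the amino member, `NC(=O)C/C(N)=N/O`, it carries an amino group. In the step, `N/[C:8](=[N:9]\O)[CH2:5][CH:4]=O>>N[C:8]([N:9](O)[CH:4]=O)=[CH2:5]`, C4-N9 forms and C5-C4 breaks, and the reacting atoms form a ring of four atoms at the transition state. The varied group therefore sits directly on the atom that takes part in both of these bonds.

The forecaster reasoned that an aldehyde carbon should accept the nitrogen lone pair readily. It reasoned that an amino group on C4 would donate into the carbonyl and stabilise the reactant, and that this donation would be given up as C4 pyramidalises on the way to the saddle point. The forecaster expected the added size of the amino group at the migrating carbon to count against that member as well. From this the forecaster expected the hydrogen member to have the clearly lower barrier, by a definite margin.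

For the energies, what follows is electronic energy at ωB97M-V/def2-TZVP on geometries from B3LYP-D3(BJ)/def2-SVP in the gas phase wherever nothing else is named, with each barrier counted from the minimum at the reactant end of the path. On the order of the two barriers, the blind forecast that the hydrogen member would have the lower barrier holds: the barrier in electronic energy above the minimum at the reactant end of the path at ωB97M-V/def2-TZVP//B3LYP-D3(BJ)/def2-SVP in the gas phase for the hydrogen member, 44.6 kcal/mol, is lower than that for the amino member, 61.4 kcal/mol. The blind forecast of 5.0 kcal/mol for the gap by which the hydrogen member would lie below the other, both barriers taken in electronic energy above the minimum at the reactant end of the path at ωB97M-V/def2-TZVP//B3LYP-D3(BJ)/def2-SVP in the gas phase, came out 11.8 kcal/mol too small. Stated directly from one member to the other, the barrier in electronic energy above the minimum at the reactant end of the path at ωB97M-V/def2-TZVP//B3LYP-D3(BJ)/def2-SVP in the gas phase of the amino member lies 16.8 kcal/mol above that of the hydrogen member.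

The transition states can then be inspected bond by bond, beginning with the bond that C4 makes to nitrogen. In the optimised saddle points, C4-N9 at the transition state of the hydrogen member, 1.52 Å, is shorter than that bond at the transition state of the amino member, 1.57 Å. For the bond that C4 gives up, C5-C4 at the transition state of the hydrogen member, 1.94 Å, is shorter than that bond at the transition state of the amino member, 1.99 Å. Progress along each bond needs a definition: by bond order is meant the Wiberg bond order in the IAO basis, at B3LYP-D3(BJ)/def2-SVP. Within each member, at the transition state of the hydrogen member, C4-N9 is further along than C5-C4, and at the transition state of the amino member, C5-C4 is less advanced than C4-N9. As to its place on the path, the transition state is central in both members. The calculation also finds that the two members are about the same in the mean share of their change in bond order that the two forming and breaking bonds have made and the synchronicity, all at the transition state. What remains is where the step ends: the reaction energy in electronic energy between the minima at the two ends of the path at ωB97M-V/def2-TZVP//B3LYP-D3(BJ)/def2-SVP in the gas phase for the amino member, 13.9 kcal/mol, is higher than that for the hydrogen member, 5.8 kcal/mol.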